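`COC(=O)[C@@H]1[C@@H](C(F)(F)F)[C@:5]2(C)[N:4]=[CH:6][C@H:8]1[N:9]=[N:3]2`

C5 carries a methyl group and is bonded to N3 and to N4, and N4 is double-bonded to C6. The ring carbon next to C5 carries the trifluoromethyl group. C8 carries one hydrogen and is bonded to N9 and C6, and its remaining neighbour carries the ester group. N3 and N9 are joined by a double bond and bridge C5 and C8. The step as drawn is `COC(=O)[C@@H]1[C@@H](C(F)(F)F)[C@:5]2(C)[N:4]=[CH:6][C@H:8]1[N:9]=[N:3]2>>COC(=O)[C@@H]1[C@@H](C(F)(F)F)[C:5](C)=[N:4][CH:6]=[CH:8]1.[N:9]#[N:3]`.

The step drawn here, read from left to right, is a retro-Diels-Alder loss of dinitrogen from the bicyclic adduct of an azine and an alkene.

Reading the two sides, C5-N3 and N9-C8 break. C6-N4 drops to a single bond, while C5-N4 and C8-C6 each rise to a double bond, and N3-N9 rises to a triple bond in the dinitrogen that leaves.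

The forecaster reasoned that the lone pair on N4 would feed electron density toward C5 as C5-N3 stretched. It judged that C8 would have only the help of being allylic to the double bond between C6 and N4. The forecaster expected C5-N3 to stretch first and N9-C8 to lag. It reasoned that the path would run in two stages through its single transition state, with the rupture of N9-C8 coming second as dinitrogen departed. The forecaster thought the cost would be raised by having two bonds to break, and it thought the conjugation gained and the weakening of C5-N3 by N4 would lower that cost. The forecaster concluded that the transition state would be central, since the first bond would be largely broken while the second would only be beginning to break.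

For the energies that come next, barriers are counted from the minimum at the reactant end of the path; unless something else is named they are given in electronic energy, in the gas phase, at B3LYP-D3(BJ)/def2-SVP. Bond orders are Wiberg bond orders in the IAO basis.

How high is the barrier? The calculation gives a 9.8 kcal/mol barrier in electronic energy above the minimum at the reactant end of the path at ωB97M-V/def2-TZVP//B3LYP-D3(BJ)/def2-SVP in the gas phase. Beside it stands a 6.3 kcal/mol barrier in electronic energy above the minimum at the reactant end of the path at B3LYP-D3(BJ)/def2-SVP in the gas phase. The blind forecast of 31.0 kcal/mol for the barrier in electronic energy above the minimum at the reactant end of the path at B3LYP-D3(BJ)/def2-SVP in the gas phase was 24.7 kcal/mol too high.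

Where on the path does the transition state lie? The transition state comes at 25% of the stretch of the path in which the bonds change. The blind forecast that the transition state would be central does not hold: judged by how far the bond changes have come at the transition state, 37% on average (under 40% early, over 60% late), the transition state is early; the per cent of the stretch says where it lies on the way, which is another measure.

Do C5-N3 and N9-C8 change one after the other? The blind forecast that C5-N3 would change before N9-C8 along the path does not hold: along the path N9-C8 and C5-N3 change together. C5-N3 reaches half of its change at 34% of the stretch of the path in which the bonds change, and N9-C8 reaches half of its change at 34% of that stretch.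

How many stages does the path have? The blind forecast that the path would run in two stages does not hold: the path runs in one stage.

The bonds to read along the way are those at C5 and C8: at 51% of the stretch of the path in which the bonds change the electronic energy at B3LYP-D3(BJ)/def2-SVP in the gas phase is 2.3 kcal/mol below the minimum at the reactant end of the path, with C5-N3 at 2.05 Å (bond order 0.25), N9-C8 at 2.08 Å (0.26). Again C5-N3 and N9-C8 are the ones to look at: at 96% of that stretch the energy is -21.7 kcal/mol, with C5-N3 at 2.45 Å (bond order 0.05), N9-C8 at 2.50 Å (0.06).

At 96% of that stretch the path is not yet at its end: the energy there lies 13.7 kcal/mol above the minimum at the product end of the path. The step as a whole has a reaction energy of -35.4 kcal/mol in electronic energy between the minima at the two ends of the path at B3LYP-D3(BJ)/def2-SVP in the gas phase.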